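What do the drawn structures say by themselves? In `CC[C@H:6](C)/[CH:2]=[CH:4]\[CH:8]=[CH2:3]` the atom C6 bears a methyl group, an ethyl group, the hydrogen H6 and the chain atom C2. From C2 the chain runs through C4 and C8 to the methylene end C3. In the product `CC/[C:6](C)=[CH:2]/[CH:4]=[CH:8]\[CH3:3]` the hydrogen sits on C3, which has become a methyl group. H6-C6 breaks and H6-C3 forms. C6-C2 rises to a double bond, and so does C4-C8. C2-C4 drops to a single bond, and so does C8-C3.

How high would somebody place the climb who has the structures alone? The forecaster reasoned that a hydrogen bridging two carbons across a folded chain should cost a fairly high price. It thought that the two alkyl groups on C6 should help that carbon to let its hydrogen go, so that the barrier should lie somewhat below that of the unsubstituted parent. For the energy of reaction, the forecaster argued that one carbon-hydrogen bond is traded for another, so that only the added alkyl groups on the new double bond should count. It expected a release of energy from this gain.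

Before any number can be weighed, one has to know what it counts. The convention is this: unless something else is named, an energy here is an electronic energy at ωB97M-V/def2-TZVP on geometries from B3LYP-D3(BJ)/def2-SVP in the gas phase, and a barrier is counted from the reactant at its lowest located minimum. On that footing the calculation finds a 40.3 kcal/mol barrier in electronic energy above the reactant at its lowest located minimum at ωB97M-V/def2-TZVP//B3LYP-D3(BJ)/def2-SVP in the gas phase. As to the height of the climb, the blind forecast of 32.0 kcal/mol for the barrier in electronic energy above the reactant at its lowest located minimum at ωB97M-V/def2-TZVP//B3LYP-D3(BJ)/def2-SVP in the gas phase was 8.3 kcal/mol too low. The balance of the two sides is a reaction energy in electronic energy between the separate, relaxed molecules of the two sides at ωB97M-V/def2-TZVP//B3LYP-D3(BJ)/def2-SVP in the gas phase that comes to -2.9 kcal/mol. The blind forecast of -5.0 kcal/mol for the reaction energy in electronic energy between the separate, relaxed molecules of the two sides at ωB97M-V/def2-TZVP//B3LYP-D3(BJ)/def2-SVP in the gas phase was 2.1 kcal/mol too low.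

From where else can one count? Followed back from the saddle point, the path ends in a minimum of its own, and from there the calculation has a 37.6 kcal/mol barrier in electronic energy above the minimum at the reactant end of the path at ωB97M-V/def2-TZVP//B3LYP-D3(BJ)/def2-SVP in the gas phase.

What does the number owe to the level? With nothing else altered, on the geometries optimised at B3LYP-D3(BJ)/def2-SVP, the saddle point's and those of the minima on both sides, the barrier in electronic energy above the reactant at its lowest located minimum in the gas phase comes to 36.6 kcal/mol at B3LYP-D3(BJ)/def2-SVP, 39.3 kcal/mol at M06-2X/6-31G(d), 35.6 kcal/mol at PBE0-D3(BJ)/def2-TZVP, 40.1 kcal/mol at ωB97X-D/def2-TZVP and 40.3 kcal/mol at ωB97M-V/def2-TZVP. Against the level of the geometries, in electronic energy in the gas phase, the change from B3LYP-D3(BJ)/def2-SVP to M06-2X/6-31G(d)//B3LYP-D3(BJ)/def2-SVP raises the barrier, counted from the reactant at its lowest located minimum, by 2.7 kcal/mol. Next, in electronic energy in the gas phase, the change from B3LYP-D3(BJ)/def2-SVP to PBE0-D3(BJ)/def2-TZVP//B3LYP-D3(BJ)/def2-SVP moves the barrier, counted from the reactant at its lowest located minimum, by 1.0 kcal/mol, which counts as about the same. Finally, in electronic energy in the gas phase, the change from B3LYP-D3(BJ)/def2-SVP to ωB97X-D/def2-TZVP//B3LYP-D3(BJ)/def2-SVP raises the barrier, counted from the reactant at its lowest located minimum, by 3.5 kcal/mol.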